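Look at what sits on the reacting atoms in `C=[C:9]([O:6]N)/[CH:7]=[C:5](/C)N>>C=[C:9]=[CH:7][C:5](C)(N)[O:6]N`: C9 carries a methylene end through a double bond and an aminooxy group through O6, C5 carries a methyl group and an amino group, and C7, between them, carries one hydrogen. A class here gathers steps in which the same bonds change; in this step a carbon-oxygen bond forms, a carbon-oxygen bond breaks, a carbon-carbon single bond becomes a double bond and a carbon-carbon double bond becomes a single bond; its fellow members are steps that start from one molecule, from two public data sets, recomputed here. The class takes in which changing bonds share an atom and leaves out all else in a structure; in size the members go up to 10 non-hydrogen atoms.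

What is the reactant, then? It is an open-chain diene with no formal charge, and its chain runs from the methylene carbon through C9 and C7 to C5. One double bond lies at the methylene end, and the other joins C7 to C5. How many molecules take part? Just one: the product is an isomer of the reactant. Where does the aminooxy group end up? It stands on C9 in the reactant and on C5 in the product. The new bond C5-O6 forms and C9-O6 breaks. In the same step, C5-C7 drops to a single bond and C9-C7 rises to a double bond. At the saddle point, the reacting atoms C5, O6, C7 and C9 form a ring of four atoms. What is new in the product? It is an allene, with C9 now double-bonded on both sides, and C5 now bears the methyl, amino and aminooxy groups on single bonds.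

Counted from the minimum at the reactant end of the path: electronic energies, gas phase, geometries from B3LYP-D3(BJ)/def2-SVP throughout. The barrier of this step: 61.7 kcal/mol at M06-2X/def2-TZVP; 57.7 kcal/mol at ωB97M-V/def2-TZVP; the move, -4.0 kcal/mol. In its class, 302 steps computed alike, the same change comes to -3.6 kcal/mol in the median and to between -4.7 kcal/mol and -2.9 kcal/mol in eight of ten: this step lies inside that span. Take the barrier at M06-2X/def2-TZVP of a next step computed alike and add the median of its class; the barrier at ωB97M-V/def2-TZVP should lie within 1.1 kcal/mol of that: eight of ten or more of the counted steps lay inside. On this step itself the barrier at M06-2X/def2-TZVP lies 4.0 kcal/mol from the one at ωB97M-V/def2-TZVP; the median added brings it to 58.1 kcal/mol, 0.4 kcal/mol away: within the allowance. This step belongs to the 302 steps counted.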